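Start with the frontier orbitals of the two partners, keeping straight who is who: partner A is `[O-:1][N+:9]1=[CH:2]CCC1`, which bears O1, C2 and N9, and partner B is `C/[N:5]=[CH:7]/CC(F)(F)F`, which bears N5 and C7. On partner A the calculation places the HOMO of partner A at -5.8 eV at B3LYP-D3(BJ)/def2-SVP and the LUMO of partner A at -0.4 eV at B3LYP-D3(BJ)/def2-SVP. Partner B has the HOMO of partner B at -7.2 eV at B3LYP-D3(BJ)/def2-SVP and the LUMO of partner B at -0.5 eV at B3LYP-D3(BJ)/def2-SVP. Pairing each filled orbital with the empty one across the way, the gap from the HOMO of partner B to the LUMO of partner A at B3LYP-D3(BJ)/def2-SVP, 6.8 eV, is larger than the gap from the HOMO of partner A to the LUMO of partner B at B3LYP-D3(BJ)/def2-SVP, 5.2 eV. Worth holding on to for the question of electron flow further down.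

Now the whole step as drawn: `C1C[N+:9]([O-:1])=[CH:2]C1.C/[N:5]=[CH:7]/CC(F)(F)F>>C[N:5]1[C@@H:2]2CCC[N:9]2[O:1][C@@H:7]1CC(F)(F)F`. The step drawn here, read from left to right, is a 1,3-dipolar cycloaddition of a nitrone to an imine.

Reading the structures: partner A is a ring of five atoms in which N9 carries a formal plus charge, O1 a formal minus charge, and a double bond runs from N9 to C2. Partner B is an open chain: N5 carries a methyl group, a double bond joins N5 to C7, and C7 carries a methylene group that bears the trifluoromethyl group. Two bonds form, C2-N5 and O1-C7. C2-N9 drops to a single bond, and so does N5-C7. The formal charges on N9 and O1 are gone in the product, where O1, N9, C2, N5 and C7 make up a new ring that shares C2-N9 with the old one.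

Open questions: do C2-N5 and O1-C7 grow in the same stretch of the path, or in separate stretches? How far has each come at the saddle point? Which partner gives electrons? What does it cost to bend the ring and the chain into shape, and how high is the climb?

The bond orders are of Wiberg's kind, in the IAO basis and the charges are IAO charges, at B3LYP-D3(BJ)/def2-SVP. The exo transition state has a single imaginary frequency of 431i cm-1, and the reacting atoms form a ring of five atoms there. The optimised structure has lengths of 2.01 Å for C2-N5 and 1.95 Å for O1-C7 at the transition state. Next to those stand C2-N5 measuring 1.47 Å at the product end of the path and O1-C7 measuring 1.43 Å.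

How far has each bond come? The bond order of C2-N5 at the transition state, 0.43, and that of O1-C7, 0.44, are about the same. C2-N5 has made 45% of its change in bond order at the transition state, and O1-C7 has made 47% of its change in bond order. At the transition state, O1-C7 and C2-N5 are about equally far along, and along the path O1-C7 and C2-N5 change together. The transition state is central, and the path has a single stage. Of the bonds already drawn in the two partners, the saddle point has a bond order of 1.34 for C2-N9 at the transition state, a bond order of 1.45 for N5-C7 and a bond order of 1.14 for O1-N9.

Back to the electrons. Partner A has O1 with a charge of -0.52 e at the reactant end of the path and O1 with a charge of -0.42 e at the transition state. Partner B has N5 with a charge of -0.28 e at the reactant end of the path and N5 with a charge of -0.33 e at the transition state.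

Now the energies: unless the sentence names something else, read every energy as electronic energy at PBE0-D3(BJ)/def2-SVP on geometries from B3LYP-D3(BJ)/def2-SVP in the gas phase and every barrier as measured from the separated molecules. How high is the climb? The calculation gives a barrier that comes to 7.8 kcal/mol above the separated molecules, in electronic energy at PBE0-D3(BJ)/def2-SVP//B3LYP-D3(BJ)/def2-SVP in the gas phase. And the price of bending each partner? The electronic distortion energy of partner B at B3LYP-D3(BJ)/def2-SVP in the gas phase, 13.2 kcal/mol, is smaller than that of partner A, 20.3 kcal/mol. The 20.3 kcal/mol of electronic energy to distort partner A, the 13.2 kcal/mol of electronic energy to distort partner B and the electronic interaction energy of -24.3 kcal/mol between them add up to the barrier of 9.2 kcal/mol in electronic energy above the separated molecules at B3LYP-D3(BJ)/def2-SVP in the gas phase. Where does the step end? Last comes a -28.9 kcal/mol reaction energy between the separate, relaxed molecules of the two sides, in electronic energy at PBE0-D3(BJ)/def2-SVP//B3LYP-D3(BJ)/def2-SVP in the gas phase.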